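Four bonds carry the step in `[H]/[N:7]=[CH:8]/C[CH2:4][NH:1][NH2:5]`: C4-C8 forms and N7-H5 forms, while C4-N1 breaks and N5-H5 breaks. Reading the drawn structures, C4 is the methylene carbon that holds the hydrazine nitrogen N1, and C8 is the imine carbon, two carbons further along the chain. A new bond between these two carbons therefore closes a three-membered carbon ring. The hydrogen H5 leaves the terminal nitrogen N5 and arrives at the imine nitrogen N7, which becomes the amino group of `[NH2:7][CH:8]1C[CH2:4]1`. The two hydrazine nitrogens depart as `[H]/[N:5]=[N:1]/[H]`; N1-N5 rises to a double bond and C8-N7 drops to a single bond. At the saddle point the reacting atoms form a ring of six atoms: C4, C8, N7, H5, N5 and N1.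

What this case can show is limited and worth stating precisely. The saddle point and the minima on both sides of it were optimised once, and each further level enters as a single point on those structures. How high is the barrier at the level of the optimisation, and by how much does the number move when the level is changed?

As to conventions, the level is B3LYP-D3(BJ)/def2-SVP in the gas phase and the energies are given in electronic energy, unless something else is named; a barrier is counted from the minimum at the reactant end of the path. For the step as optimised the calculation gives a 68.2 kcal/mol barrier in electronic energy above the minimum at the reactant end of the path at B3LYP-D3(BJ)/def2-SVP in the gas phase. The products are placed by a reaction energy of 28.0 kcal/mol in electronic energy between the minima at the two ends of the path at B3LYP-D3(BJ)/def2-SVP in the gas phase.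

Turning to the next functional, the calculation gives a 78.5 kcal/mol barrier in electronic energy above the minimum at the reactant end of the path at M06-2X/def2-TZVP//B3LYP-D3(BJ)/def2-SVP in the gas phase. Against the starting value, going from B3LYP-D3(BJ)/def2-SVP to M06-2X/def2-TZVP//B3LYP-D3(BJ)/def2-SVP, in electronic energy in the gas phase, raises the barrier, counted from the minimum at the reactant end of the path, by 10.2 kcal/mol. The same single points yield a reaction energy of 25.8 kcal/mol in electronic energy between the minima at the two ends of the path at M06-2X/def2-TZVP//B3LYP-D3(BJ)/def2-SVP in the gas phase.

With the remaining functional the calculation gives a 79.0 kcal/mol barrier in electronic energy above the minimum at the reactant end of the path at ωB97M-V/def2-TZVP//B3LYP-D3(BJ)/def2-SVP in the gas phase, accompanied by a reaction energy of 26.3 kcal/mol in electronic energy between the minima at the two ends of the path at ωB97M-V/def2-TZVP//B3LYP-D3(BJ)/def2-SVP in the gas phase. For this saddle point, going from B3LYP-D3(BJ)/def2-SVP to ωB97M-V/def2-TZVP//B3LYP-D3(BJ)/def2-SVP, in electronic energy in the gas phase, raises the barrier, counted from the minimum at the reactant end of the path, by 10.7 kcal/mol.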